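We start with the left-hand side of `O=C/[CH:8]=[CH:9]/[O:1][CH2:4][CH:6]=[CH2:7]>>O=C[C@H:8]([CH2:7][CH:6]=[CH2:4])[CH:9]=[O:1]`. As drawn, we have an allyl group joined through an ether oxygen to a carbon-carbon double bond, and that double bond carries an aldehyde group at its other end. On the right, the allyl group sits on the carbon between two aldehyde groups. One bond forms, C8-C7, and one bond breaks, O1-C4.

Reactant end of the path, transition state, product end: in that order, the Wiberg orders (IAO basis, at B3LYP-D3(BJ)/def2-SVP) of the bonds that change: C8-C7 0.00, 0.27, 0.97; O1-C4 0.92, 0.33, 0.00; C9-O1 1.15, 1.51, 1.95; C4-C6 1.02, 1.44, 1.97; C8-C9 1.69, 1.38, 0.96; C6-C7 1.97, 1.52, 1.03.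

O1-C4 is the bond from the ether oxygen to the methylene group of the allyl unit, and C8-C7 joins the carbon next to the aldehyde group to the terminal methylene carbon of the allyl unit. In the calculation, at the transition state O1-C4, which breaks, has gone through 65% of its change in bond order, the most among the bonds that form or break, and C8-C7, which forms, through 27%, the least. The reacting atoms close a ring of six atoms at the transition state, a boat with O1-C4 on one side of it and C8-C7 on the other, and the carbonyl of the aldehyde group on C8 lies s-trans to the reacting C8-C9 double bond. In the mode that belongs to the single imaginary frequency of 369i cm-1 at the transition state, O1-C4 has the largest share of the stretching of the two forming and breaking bonds: 58%.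

Atom by atom, the IAO charge, at B3LYP-D3(BJ)/def2-SVP, in e at the reactant end of the path, the transition state, the product end: C8 -0.28, -0.24, -0.20; C9 0.11, 0.18, 0.27; O1 -0.30, -0.41, -0.35; C4 -0.05, -0.12, -0.29; C6 -0.14, -0.16, -0.13; C7 -0.27, -0.19, -0.24.

O1 is the ether oxygen of the reactant side and the oxygen of the new aldehyde group on the product side, with C9 as its neighbour throughout. We find that among the labelled atoms O1 has become more negative by 0.11 e on the way to the transition state, more than any other. Of the whole shift in charge on the labelled atoms about half lies before the transition state. Two of the changing bonds end at O1. Reactant end of the path, transition state, product end: in that order, the sum of the Wiberg orders of the changing bonds that end at one atom: O1 (O1-C4 and C9-O1): 2.07, 1.84, 1.95, the transition state's the lowest of the three.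

For the passage of the allyl group from oxygen to carbon, the computed climb comes out as a barrier of 37.7 kcal/mol in electronic energy above the reactant at its lowest located minimum at ωB97M-V/def2-TZVP//B3LYP-D3(BJ)/def2-SVP in the gas phase.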